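Consider the rearrangement `[H]/[N:5]=[C:3](\N)[N:7](N)[C:2](=C)O>>C=[C:2](O)[NH:5]/[C:3](N)=[N:7]\N`. How high is the barrier, and what are the lengths of C2-N5 and N7-C2 at the transition state? The level is B3LYP-D3/TZVP in the gas phase and the energies are given in electronic energy, unless something else is named; a barrier is counted from the reactant as the data set optimised it on its own. The energies are the RGD1 data set's own, at B3LYP-D3/TZVP; the set assigned the saddle point to this reaction with a trained classifier and reports no path followed from it at a DFT level; bond orders and charges are ours, at B3LYP-D3(BJ)/def2-SVP on the data set's geometries.

Which atoms are involved? In the reactant, C3 is the carbon at the middle of three nitrogens: it is drawn with a double bond to the imine nitrogen N5, a single bond to an amino group, and a single bond to N7. N7 carries an amino group of its own and the carbon C2. C2 bears a hydroxyl group and a terminal methylene group.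

Which bonds change? In the product, C2 with its hydroxyl and methylene groups is bonded to N5, which keeps its hydrogen. So C2-N5 forms and N7-C2 breaks. Inside the three-atom unit the drawn double bond changes sides: N7-C3 rises to a double bond, and C3-N5 drops to a single bond.

What kind of transition state does this ask for? C2 is exchanged between two nitrogens that both sit on C3, so the reacting atoms C2, N7, C3 and N5 close a ring of four atoms at the saddle point.

How long are the two bonds to C2 in that ring? The calculation gives lengths of 1.80 Å for C2-N5 and 1.85 Å for N7-C2 at the transition state.

How far has each of them changed? A word on the measures: bond orders are Wiberg bond orders in the IAO basis and charges are IAO charges, at B3LYP-D3(BJ)/def2-SVP on the data set's geometries. The saddle point shows C2-N5 with a bond order of 0.55 at the transition state and N7-C2 with a bond order of 0.49. As shares of the change between reactant and product, C2-N5 stands at 51% of its change in bond order, and N7-C2 stands at 53% of its change in bond order. On the comparison of the two, at the transition state, N7-C2 and C2-N5 are about equally far along.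

What of the two bonds within the nitrogen-carbon-nitrogen unit? The calculation finds N7-C3 with a bond order of 1.39 at the transition state and C3-N5 with a bond order of 1.28.

Where does the saddle point lie between the two sides? By the bond orders, the saddle point is central.

How high is the barrier for this four-membered exchange? The calculation gives a 51.6 kcal/mol barrier in electronic energy at B3LYP-D3/TZVP in the gas phase (above the reactant as the data set optimised it on its own).

How do the two sides compare in energy? The calculation gives a reaction energy of -3.9 kcal/mol in electronic energy at B3LYP-D3/TZVP in the gas phase (between the molecules of the two sides, each as the data set optimised it on its own).

And the way back? The calculation gives a reverse barrier of 55.5 kcal/mol in electronic energy at B3LYP-D3/TZVP in the gas phase (above the product as the data set optimised it on its own).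

Answer: a barrier of 51.6 kcal/mol in electronic energy at B3LYP-D3/TZVP in the gas phase (above the reactant as the data set optimised it on its own); C2-N5 at 1.80 Å and N7-C2 at 1.85 Å at the transition state.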